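Study notes on one step, for later me. As drawn: `C[S@:4]([CH2:2][C:6](c1cccc([N+](=O)[O-])c1)=[CH2:7])=[O:5]>>C[S:4][O:5][CH2:7][C:6](c1cccc([N+](=O)[O-])c1)=[CH2:2]`. S4 carries a methyl group, the oxygen O5 and the methylene carbon C2. C2 is bonded to C6, and C6 carries a meta-nitrophenyl ring and a double bond to the methylene end C7. Reading across the arrow, C7-O5 forms and C2-S4 breaks. C6-C2 rises to a double bond, while C7-C6 and S4-O5 each drop to a single bond. At the transition state the reacting atoms C2, C6, C7, O5 and S4 form a ring of five atoms.

The step drawn here, read from left to right, is a [2,3]-sigmatropic rearrangement of an allylic sulfoxide or selenoxide (the Mislow-Evans type).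

What would one guess from the drawing alone? The forecaster reasoned that bond making and bond breaking go together through a cyclic array of six electrons. It expected that pairing to ease the barrier. The forecaster thought the nitro group would pull electron density from C7 and nudge the barrier up. For the overall energy, the forecaster argued that the sulfoxide had a strong, highly polar sulfur-oxygen bond. It reasoned that the product would have a weaker sulfur-oxygen single bond plus a carbon-oxygen bond in place of the carbon-sulfur bond. It expected that exchange to favour the sulfoxide and to make this direction uphill.

Now for numbers. From here on, unless something else is named, barriers are counted from the reactant at its lowest located minimum and given in electronic energy, in the gas phase, at ωB97M-V/def2-TZVP//B3LYP-D3(BJ)/def2-SVP. How high is the climb? The calculation arrives at a barrier that comes to 25.2 kcal/mol above the reactant at its lowest located minimum, in electronic energy at ωB97M-V/def2-TZVP//B3LYP-D3(BJ)/def2-SVP in the gas phase. Checking that height, the blind forecast of 23.0 kcal/mol for the barrier in electronic energy above the reactant at its lowest located minimum at ωB97M-V/def2-TZVP//B3LYP-D3(BJ)/def2-SVP in the gas phase proved 2.2 kcal/mol too low.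

Next, keep the geometries and swap the energy method. Keeping the structures of the saddle point and of the minima on both sides as B3LYP-D3(BJ)/def2-SVP gave them, the barrier in electronic energy above the reactant at its lowest located minimum in the gas phase is 12.7 kcal/mol at B3LYP-D3(BJ)/def2-SVP, 14.1 kcal/mol at B3LYP-D3(BJ)/6-31G(d), 19.3 kcal/mol at B3LYP-D3(BJ)/def2-TZVP, 20.4 kcal/mol at ωB97X-D/6-311+G(d,p) and 25.2 kcal/mol at ωB97M-V/def2-TZVP. Taking the shifts one by one, set against B3LYP-D3(BJ)/def2-SVP, B3LYP-D3(BJ)/6-31G(d)//B3LYP-D3(BJ)/def2-SVP raises the barrier, counted from the reactant at its lowest located minimum, by 1.4 kcal/mol; both barriers are in electronic energy in the gas phase. Next, set against B3LYP-D3(BJ)/def2-SVP, B3LYP-D3(BJ)/def2-TZVP//B3LYP-D3(BJ)/def2-SVP raises the barrier, counted from the reactant at its lowest located minimum, by 6.6 kcal/mol; both barriers are in electronic energy in the gas phase. And then, set against B3LYP-D3(BJ)/def2-SVP, ωB97X-D/6-311+G(d,p)//B3LYP-D3(BJ)/def2-SVP raises the barrier, counted from the reactant at its lowest located minimum, by 7.7 kcal/mol; both barriers are in electronic energy in the gas phase.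

The remaining variation puts a continuum around the molecule. For the polar medium, the barrier, counted from the reactant at its lowest located minimum, rises by 3.1 kcal/mol on the way from the gas phase into a conductor-like polarizable continuum model of acetonitrile, at B3LYP-D3(BJ)/def2-SVP, in electronic energy; the barrier, counted from the reactant at its lowest located minimum, rises by 2.5 kcal/mol on the way from the gas phase into the SMD (solvation model based on density) continuum model of acetonitrile, at B3LYP-D3(BJ)/def2-SVP, in electronic energy. For the other solvent, the barrier, counted from the reactant at its lowest located minimum, rises by 1.6 kcal/mol on the way from the gas phase into a conductor-like polarizable continuum model of toluene, at B3LYP-D3(BJ)/def2-SVP, in electronic energy; the barrier, counted from the reactant at its lowest located minimum, rises by 1.1 kcal/mol on the way from the gas phase into the SMD (solvation model based on density) continuum model of toluene, at B3LYP-D3(BJ)/def2-SVP, in electronic energy.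

Where does the step lead? The path ends with a reaction energy that comes to 0.1 kcal/mol between the minima at the two ends of the path, in electronic energy at ωB97M-V/def2-TZVP//B3LYP-D3(BJ)/def2-SVP in the gas phase. The same path also has a reaction energy that comes to -10.9 kcal/mol between the minima at the two ends of the path, in electronic energy at B3LYP-D3(BJ)/def2-SVP in the gas phase. The two separate species show a reaction energy that comes to 0.9 kcal/mol between the reactant and the product, each at its lowest located minimum, in electronic energy at ωB97M-V/def2-TZVP//B3LYP-D3(BJ)/def2-SVP in the gas phase. The blind forecast of 7.0 kcal/mol for the reaction energy in electronic energy between the reactant and the product, each at its lowest located minimum at ωB97M-V/def2-TZVP//B3LYP-D3(BJ)/def2-SVP in the gas phase proved 6.1 kcal/mol too high.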